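The 3-fluorophenyl member is drawn as `Fc1cccc(/[CH:3]=[CH:9]/[CH2:1][B:8](Cl)Cl)c1>>Fc1cccc([C@H:3]([CH:9]=[CH2:1])[B:8](Cl)Cl)c1`, and the cyanomethyl member as `N#CC/[CH:3]=[CH:9]/[CH2:1][B:8](Cl)Cl>>N#CC[C@H:3]([CH:9]=[CH2:1])[B:8](Cl)Cl`.

The pair shown is made of two reactions of a single class: each time, from left to right as drawn, a 1,3-borotropic shift of an allylboron compound.

The single change between the two structures is the group on C3: a 3-fluorophenyl ring in the 3-fluorophenyl member, a cyanomethyl group in the cyanomethyl member. On the left-hand side of each reaction stands a chain of three carbons, C1, C9 and C3, with a double bond between C9 and C3 and, on C1, the boron atom B8 with its two chlorines. On the right-hand side stands an isomer of that molecule, in which B8 is bonded to C3 and C1 has become a terminal methylene end. In both members the right-hand side has the new bond B8-C3, and B8-C1 is lost. C9-C3 drops to a single bond, and C1-C9 rises to a double bond. The varied group is bonded directly to C3 on both sides, and C3 is an atom whose bonds change. In the 3-fluorophenyl member a ring carbon is the point of attachment, and the fluorine stands further off, at the meta position of the ring. In the cyanomethyl member a methylene carbon is the point of attachment, and the cyano group stands further off, on that methylene carbon.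

What is compared throughout is the reaction energy at B3LYP-D3(BJ)/def2-SVP in the gas phase; the four numbers rest on the structures optimised at B3LYP-D3(BJ)/def2-SVP, on which the harmonic frequencies are computed at the same level; right-hand side less left-hand side, taken between the reactant and the product, each at its lowest located minimum: that is either member's reaction energy; lower means further towards the negative; at 1.0 kcal/mol or less apart, two reaction energies are too close to call; zero-point correction means adding, for each molecule, the energy that its harmonic vibrations keep at absolute zero.

For the reaction energy in electronic energy the calculation returns 5.9 kcal/mol for the 3-fluorophenyl member and 1.7 kcal/mol for the cyanomethyl member: a difference of 4.2 kcal/mol, and the cyanomethyl member lies lower.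

Taken in the zero-point-corrected energy, the reaction energy is 5.7 kcal/mol in the 3-fluorophenyl member's case and 1.9 kcal/mol in the cyanomethyl member's; the cyanomethyl member's reaction energy is the lower of the two, by 3.8 kcal/mol.

Run the cyanomethyl member's reaction forwards and the 3-fluorophenyl member's backwards, on paper: the energy of that exchange is the cyanomethyl member's reaction energy less the 3-fluorophenyl member's.

As the kind of energy changes, the 3-fluorophenyl member's reaction energy shifts by -0.2 kcal/mol, the cyanomethyl member's by +0.2 kcal/mol: the difference goes from -4.2 kcal/mol to -3.8 kcal/mol, a change of 0.4 kcal/mol.

For 128 counted pairs from 93 reactions of the class, a pair's difference changes by a median of 0.4 kcal/mol, against 0.2 kcal/mol for a reaction energy alone, both as sizes; in eight pairs out of ten the change is 0.5 kcal/mol or less; a lower member is named in electronic energy in 103 pairs; in the zero-point-corrected energy that member stays lower in 102, gives way in none, and the call is too close in 1; this pair is one of the pairs counted for the class.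

For a pair of the class that was not counted, no correction is applied: the difference in electronic energy is taken over in the zero-point-corrected energy, and eight times out of ten that misses by 0.5 kcal/mol or less; in 102 of the 103 ranked pairs the lower member stays the same; single reaction energies are shifted no more than differences in this class: 0.2 kcal/mol against 0.4 kcal/mol in the median; whether the harmonic treatment is right in itself, these counts do not say.

This pair's own difference changes by 0.4 kcal/mol between the two settings, within the rule's 0.5 kcal/mol; the ranking is the same both times: the cyanomethyl member lies lower in electronic energy and in the zero-point-corrected energy.

How often such an estimate holds was counted on some computed cases of the class; for further cases it may hold less often.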